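`C[C:6](/[CH:3]=[C:4](/c1cccc([N+](=O)[O-])c1)[CH:7]=[CH2:9])=[C:1]=O`

How far has C1-C9 come when this molecule stands at the top of its climb? I start from the drawing.

`C[C:6](/[CH:3]=[C:4](/c1cccc([N+](=O)[O-])c1)[CH:7]=[CH2:9])=[C:1]=O>>C[C:6]1=[CH:3][C:4](c2cccc([N+](=O)[O-])c2)=[CH:7][CH2:9][C:1]1=O`

The step drawn here, read from left to right, is a six-electron ring closure of a dienylketene to a cyclohexa-2,4-dienone.

I walk along the chain. C1 is the ketene carbon. It holds the oxygen and is double-bonded to C6. C6 carries a methyl group and is joined to C3. C3 is double-bonded to C4. C4 carries the nitrophenyl ring and is joined to C7. C7 is double-bonded to C9, the methylene end. So C1 and C9 are the two ends of the chain. The drawn product has a six-membered ring.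

Now the bookkeeping. C1-C9 is the new bond. C6-C3 rises to a double bond, and so does C4-C7. C1-C6, C3-C4 and C7-C9 each drop to a single bond. The methyl group stands next to C1. The nitrophenyl ring stands on C4, in the middle of the chain, and neither end bears it.

I have four open questions. How long is the new bond at the saddle point? How far have the other bonds shifted? What happens to the charges on the two ends? How high is the climb, and where does the step end?

I take length first. The optimised structure has C1-C9 measuring 2.23 Å at the transition state, against C1-C9 measuring 1.52 Å at the product end of the path.

Next, the bonding. The charges are IAO charges and the bond orders are of Wiberg's kind, in the IAO basis, at B3LYP-D3(BJ)/def2-SVP. For the new bond I read C1-C9 with a bond order of 0.26 at the transition state. C1-C9 stands at 25% of its change in bond order.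

Now the rest of the ring. The two bonds headed for double-bond character show C6-C3 with a bond order of 1.29 and C4-C7 with a bond order of 1.20. The three headed for single bonds show C1-C6 with a bond order of 1.42, C3-C4 with a bond order of 1.49 and C7-C9 with a bond order of 1.64.

On to the chain ends. I note C1 with a charge of 0.44 e at the reactant end of the path and C9 with a charge of -0.28 e. Beside those I set C1 with a charge of 0.39 e at the transition state and C9 with a charge of -0.32 e.

Where does that place the saddle point on the path? The transition state is early. The path runs in one stage.

I turn to the energy. Unless something else is named, an energy here is a free energy (harmonic, 1 M) at M06-2X/def2-TZVP on geometries from B3LYP-D3(BJ)/def2-SVP in the gas phase, and a barrier is counted from the minimum at the reactant end of the path. The climb comes out as a barrier of 11.0 kcal/mol in free energy (harmonic, 1 M) above the minimum at the reactant end of the path at M06-2X/def2-TZVP//B3LYP-D3(BJ)/def2-SVP in the gas phase. The step ends with a reaction energy of -28.1 kcal/mol in free energy (harmonic, 1 M) between the minima at the two ends of the path at M06-2X/def2-TZVP//B3LYP-D3(BJ)/def2-SVP in the gas phase.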